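`c1cc2cc(ccc2cc1OC)[C@H:7](C)[C:3]([NH:1][c:2]1[n:5]ncs1)=[O:6]`

On the nitrogen side of the moving part sit H1 and a thiadiazole ring, bonded to N1 through C2, with the ring sulfur attached directly to C2. On the carbonyl side, C3 holds O6 and the branched carbon C7, which bears a methyl group and a methoxynaphthyl ring system.

`c1cc2cc(ccc2cc1OC)[C@H:7](C)[C:3]([NH:1][c:2]1[n:5]ncs1)=[O:6]`

No bond forms or breaks: this is a rotation around the carbon-nitrogen bond in an N-aryl amide. The moving part is C3-N1, the bond joining the carbonyl carbon to the nitrogen that carries the ring. The coordinates and energies were taken from OrbMol v2, which is a neural network potential.

The forecaster judged the starting form especially comfortable, with the ring sulfur able to sit near O6 in an attractive contact and C7 kept away from the ring. The end form, the forecaster reasoned, gave up that contact, pushed the thiadiazole toward the branched carbon, and aligned the dipoles less favourably, making the uphill cost well above that of a plain anilide. The barrier was traced to breaking the overlap between the nitrogen lone pair and the carbonyl. The electron-poor ring already drew on that lone pair and the branched substituent slightly unsettled the planar form, and both effects pulled the barrier down, while losing the sulfur-oxygen contact pushed it up. With nothing around the isolated molecule to stabilise the polar planar form, the forecaster settled on a moderate barrier. At the transition state, the forecaster pictured N1 turning pyramidal and C3-N1 stretching as its partial double-bond character faded.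

Now the calculated path, starting with the atoms. C2 and H1 trade places: C2 is on the side of O6 at the outset, H1 at the finish. The dihedral angle O6-C3-N1-H1 passes from about -175° at the outset to 55° at the top and to about -5° at the finish. The dihedral angle O6-C3-N1-C2 is about 0° at the outset, -70° at the top and about 180° at the finish. At the top both groups on N1 lean toward O6, one on each face of the carbonyl plane. At the outset C3-N1 is 1.37 Å, at the top 1.46 Å, at the finish 1.39 Å. For the axis at the saddle point the guess came to 1.43 Å, 0.03 Å too short. At the outset the sum of the three bond angles at N1 is 360°, at the top about 335°, at the finish 360°. C3-O6 is 1.21 Å at the outset, 1.20 Å at the top and 1.21 Å at the finish, and at the outset C3-C7 is 1.53 Å, at the top 1.52 Å, at the finish 1.52 Å. The twist about N1-C2 (zero when flat) reads about 40° at the top, against about 5° at the outset and about 60° at the finish. A turn about N1-C2 comes with the motion. Just one of the two ways over the top was calculated.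

That closes the geometry notes. The potential imitates ωB97M-V in def2-TZVPD. On to the energies.

Counting starts at the starting form, in gas-phase electronic energy. The path crosses a 17.1 kcal/mol barrier. One starting conformer underlies the barrier. On the barrier the forecaster named 16.5 kcal/mol, which is 0.6 kcal/mol too low. The second minimum sits 3.6 kcal/mol above the first. The guess of 6.0 kcal/mol for the end minus the start ended up 2.4 kcal/mol too high. That leaves a return barrier of 13.5 kcal/mol.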